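Note to self, on a cage that loses dinitrogen. The forecaster could see the drawn structures, the list of bonds that change, the level and the medium; it could see no number from the calculation, neither an energy nor a length.

Here is what was on its page. The reactant is `CN(C)[C@@H]1C[C@H:1]2[N:8]=[N:7][C@:4]1(C)[N:3]=[N:6]2`. Two bridgehead carbons, C1 with a hydrogen and C4 with a methyl group, are tied together by three bridges. One bridge is the azo unit of N3 and N6, another is the azo unit of N7 and N8, and the third is a saturated two-carbon link: a methylene group next to C1 and a carbon with the dimethylamino group next to C4. C4-N3 and N6-C1 break, and N3 and N6 leave as dinitrogen, `N#N`. C1-N8 rises to a double bond, C4-N7 rises to a double bond, and N8-N7 drops to a single bond. What stays behind is the six-membered ring `C[C:4]1=[N:7][N:8]=[CH:1]C[C@H]1N(C)C`, with the methyl group on C4 and the dimethylamino group still on the carbon beside it.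

The forecaster reasoned that a cage throwing out dinitrogen should be strongly exergonic. It thought such a fragmentation would be facile and guessed a free-energy barrier from that. The forecaster concluded that the transition state should be early. It pictured the breaking bonds stretched only in part, with dinitrogen still attached. The forecaster argued that a quaternary C4 with its methyl group should support partial positive or radical character better than C1 with only its hydrogen. It expected C4-N3 to be the longer of the two breaking bonds at the transition state, and that N6-C1 would be the shorter one. It guessed a figure for each.

Now the calculation. One convention for every energy from here on: barriers are counted from the minimum at the reactant end of the path; unless something else is named they are given in free energy (low modes after Grimme, 1 M), in the gas phase, at M06-2X/def2-TZVP//B3LYP-D3(BJ)/def2-SVP. The step as a whole comes with a reaction energy in free energy (low modes after Grimme, 1 M) between the minima at the two ends of the path at M06-2X/def2-TZVP//B3LYP-D3(BJ)/def2-SVP in the gas phase that comes to -45.4 kcal/mol. The climb to the transition state is a barrier of 10.3 kcal/mol in free energy (low modes after Grimme, 1 M) above the minimum at the reactant end of the path at M06-2X/def2-TZVP//B3LYP-D3(BJ)/def2-SVP in the gas phase. The blind forecast of 14.0 kcal/mol for the barrier in free energy (low modes after Grimme, 1 M) above the minimum at the reactant end of the path at M06-2X/def2-TZVP//B3LYP-D3(BJ)/def2-SVP in the gas phase lies 3.7 kcal/mol over the calculated value.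

Next, the two bonds that break. At C4 the optimised cage has C4-N3 measuring 1.48 Å at the reactant end of the path, and the saddle point has C4-N3 measuring 1.84 Å at the transition state. The forecast of 2.12 Å for C4-N3 is 0.28 Å longer than the calculated value. The other bridgehead comes next. At C1 the optimised cage has N6-C1 measuring 1.47 Å at the reactant end of the path, and the saddle point has N6-C1 measuring 1.81 Å at the transition state. The forecast of 1.92 Å for N6-C1 is 0.11 Å longer than the calculated value and counts as a hit.

Now the bonding at that point. Here charges are IAO charges and bond orders are Wiberg bond orders in the IAO basis, at B3LYP-D3(BJ)/def2-SVP. The saddle point carries a C4-N3 bond order of 0.53 at the transition state and an N6-C1 bond order of 0.56. The departing nitrogens show an N3-N6 bond order of 2.34. In the ring that remains the calculation has a C4-N7 bond order of 1.26, a C1-N8 bond order of 1.28 and an N8-N7 bond order of 1.54. Expressed as progress, C4-N3 stands at 45% of its change in bond order, and N6-C1 stands at 43% of its change in bond order. On average the two breaking bonds stand at 44% of their change in bond order. C4-N3 and N6-C1 are about equally far along at the transition state. The path has a single stage, and along the path C4-N3 and N6-C1 change together. On the look of the saddle point, the blind forecast that the transition state would be early does not hold: the transition state is central.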